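`Br[C:5]([CH:6]=[CH2:4])=[CH2:9].C[C:8]([N+](=O)[O-])=[CH2:3]`

The bromine atom stands on C5, an inner carbon of the diene `[CH2:4]=[CH:6][C:5](=[CH2:9])Br`, and a nitro group and a methyl group both stand on C8, the substituted carbon of the alkene `[CH2:3]=[C:8](C)[N+](=O)[O-]`. The remaining reacting atoms bear hydrogen alone: C6 has one hydrogen, and C4, C9 and C3 are methylene ends. In the labelled diene, `Br[C:5]([CH:6]=[CH2:4])=[CH2:9]`, the four carbons run C9, C5, C6, C4, with a double bond at each end of the chain and a single bond between C5 and C6. In the labelled alkene, `C[C:8]([N+](=O)[O-])=[CH2:3]`, the double bond joins the methylene end C3 to C8, which has no hydrogen. The nitro group is drawn with a formal positive charge on nitrogen and a formal negative charge on one oxygen.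

The whole reaction is drawn as `Br[C:5]([CH:6]=[CH2:4])=[CH2:9].C[C:8]([N+](=O)[O-])=[CH2:3]>>C[C@@:8]1([N+](=O)[O-])[CH2:4][CH:6]=[C:5](Br)[CH2:9][CH2:3]1`. Two bonds form: C4-C8 joins one end of the diene to the substituted alkene carbon, and C9-C3 joins the other end of the diene to the methylene end of the alkene. Among the bonds already present, C4-C6 drops to a single bond, C5-C9 drops to a single bond and C8-C3 drops to a single bond, while C6-C5 rises to a double bond.

The product, `C[C@@:8]1([N+](=O)[O-])[CH2:4][CH:6]=[C:5](Br)[CH2:9][CH2:3]1`, is a six-membered carbon ring that runs C8, C4, C6, C5, C9, C3 and holds one double bond. The bromine atom stays on C5, which is now a ring alkene carbon, and C6 keeps its hydrogen as the other alkene carbon. The nitro and methyl groups both stay on C8, now a ring carbon with four carbon or nitrogen neighbours and a defined configuration as drawn. C4, C9 and C3 are ring methylene groups. Two ring atoms separate C5 from C8 along either way round the ring.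

This reaction's class has a card, which rests on 38 reactions of our own computing; each is, as drawn, a Diels-Alder reaction, and has a path that joins its two ends; all of them are computed here along the path that puts the dienophile's carbonyl, cyano or nitro group exo (away from the diene's inner carbons) and places the carbon that bears it 1,4 to the diene's substituted carbon on the new ring, and pair a 2-substituted open-chain diene with a 1,1-disubstituted alkene. A barrier counts from the separated molecules; all energies are electronic, at ωB97M-V/def2-TZVP//B3LYP-D3(BJ)/def2-SVP in the gas phase. On the card the middle eight tenths of the barriers run from 14.9 kcal/mol to 18.5 kcal/mol, around a median of 16.8 kcal/mol. With each member left out in turn, the median of the others misses its barrier by 1.4 kcal/mol on the mean and comes within two kcal/mol for 82% of them. The card's estimate for this reaction, made without it, comes to 16.6 kcal/mol. Computed for this reaction itself, the barrier is 17.1 kcal/mol. This barrier lies inside the span in which eight of ten of the card's barriers lie. At 0.5 kcal/mol too low, the estimate's miss is smaller than the card's mean error of 1.4 kcal/mol. At the saddle point, C4-C8: between 2.51 Å and 2.79 Å in eight of ten of the card's reactions, 2.62 Å by the card's estimate, 2.52 Å in the calculation; C9-C3: between 1.99 Å and 2.09 Å in eight of ten of the card's reactions, 2.03 Å by the card's estimate, 2.08 Å in the calculation. As judged by how far its bonds have changed, the saddle point is early.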